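In `CC(=O)O/[C:4]([CH:3]=[O:2])=[C:1](\C)[CH3:7]>>CC(=O)O/[C:4](=[CH:3]/[OH:2])[C:1](C)=[CH2:7]`, the alkene carbon C4 bears an acetoxy group and the aldehyde carbon C3, and the alkene carbon C1 bears two methyl groups, one of them C7. As drawn, from left to right, this step is a [1,5] sigmatropic shift of hydrogen from a methyl group, cis to the carbonyl group, to the oxygen of an enone or enal, giving a dienol. H7 is one of the three hydrogens on C7, and O2 is the aldehyde oxygen on C3. H7 passes from C7 to O2: the H7-C7 bond breaks and the H7-O2 bond forms. The two ends of that transfer are linked through the chain C7, C1, C4, C3, O2. Along this chain C7-C1 rises to a double bond, C1-C4 drops to a single bond, C4-C3 rises to a double bond and C3-O2 drops to a single bond. The product `[CH2:7]=[C:1](C)/[C:4](=[CH:3]\[OH:2])OC(C)=O` has a methylene end at C7 and a hydroxyl group on C3. Every barrier is taken from the reactant at its lowest located minimum; the structures are the gas-phase ones throughout, and a solvent model is laid on them in single-point calculations; one level serves throughout, B3LYP-D3(BJ)/def2-SVP, and the energies are electronic. In the gas phase this step's barrier is 29.0 kcal/mol; in a conductor-like polarizable continuum model of acetonitrile it is 31.3 kcal/mol; that makes a shift of +2.3 kcal/mol. Among the steps counted for the class, 169 in all, the median of the shifts is +1.1 kcal/mol, and +0.7 kcal/mol to +1.5 kcal/mol is the span of eight in ten; this step belongs to those counted and lies above that span. Turning to a further step of this class, the estimate of the barrier in the conductor-like model of acetonitrile is the value in the gas phase plus 1.1 kcal/mol, in most cases within 0.4 kcal/mol, the farthest that the span runs from its median; no error of a continuum model is in that margin, only the spread of the shift. On the present step 29.0 kcal/mol plus 1.1 kcal/mol comes out at 30.1 kcal/mol; the calculation in the conductor-like model of acetonitrile gives 31.3 kcal/mol; the two lie 1.2 kcal/mol apart, outside the margin; the barrier in the gas phase, left as it is, lies 2.3 kcal/mol from the value computed in the conductor-like model of acetonitrile.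

How often such an estimate holds was counted on some computed cases of the class; for further cases it may hold less often.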